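Notes to self on one swap in a cycloaddition. The methyl case as drawn: `C[C:6]([CH:2]=[CH2:9])=[CH2:8].C[C:3](C=O)=[CH2:4]>>C[C:6]1=[CH:2][CH2:9][C@@:3](C)(C=O)[CH2:4][CH2:8]1`. The bromo case changes the diene alone, to `C=CC(=C)Br`, and the other partner stays `C=C(C)C=O`.

Read the drawing first. C9 and C8 are the two ends of the diene, and C3 and C4 are the two carbons of the partner's double bond. C3 carries a methyl group and the formyl group, while C4 is a bare methylene end. C2 holds one hydrogen. The group that varies stands on C6. That atom takes on no new bond itself, but it sits next to C8, which does. Two bonds form, C9-C3 and C8-C4, and a six-membered ring closes. In the drawn product, C2-C6 rises to a double bond, while C9-C2, C6-C8 and C3-C4 each drop to a single bond.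

The forecaster reasoned that the barrier would depend mainly on how well the diene would give electrons to the dienophile. It reasoned that methyl on C6 would act as a mild donor and make C8 richer. The forecaster thought that bromine on C6 would withdraw density on balance from C6 and C8 and weaken that interaction. It expected bromine to add a small extra cost for the diene's shape as well. The forecaster concluded that the methyl member would have the lower barrier and that the gap would be of a definite size.

Unless the sentence names something else, read every energy as electronic energy at ωB97M-V/def2-TZVP on geometries from B3LYP-D3(BJ)/def2-SVP in the gas phase and every barrier as measured from the separated molecules. On the order of the two barriers, the blind forecast that the methyl member would have the lower barrier does not hold: the barrier in electronic energy above the separated molecules at ωB97M-V/def2-TZVP//B3LYP-D3(BJ)/def2-SVP in the gas phase for the bromo member, 19.4 kcal/mol, is lower than that for the methyl member, 20.6 kcal/mol. The blind forecast of 1.5 kcal/mol for the gap by which the methyl member would lie below the other, both barriers taken in electronic energy above the separated molecules at ωB97M-V/def2-TZVP//B3LYP-D3(BJ)/def2-SVP in the gas phase, came out 2.7 kcal/mol too large. Going from methyl to bromo on C6, the barrier in electronic energy above the separated molecules at ωB97M-V/def2-TZVP//B3LYP-D3(BJ)/def2-SVP in the gas phase of the bromo member lies 1.2 kcal/mol below that of the methyl member.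

Now the transition states. By bond order is meant the Wiberg bond order in the IAO basis, by charge the IAO charge, at B3LYP-D3(BJ)/def2-SVP. The varied group stands beside C8. The bond to look at then is C8-C4, set against C9-C3 at the far end of the diene. With bromine on C6, at the transition state of the bromo member, C8-C4 is further along than C9-C3. With methyl on C6, at the transition state of the methyl member, C9-C3 is less advanced than C8-C4. On position along the path, the transition state is early in both members. Set side by side, the two members are about the same in the share of its change in bond order that C9-C3 has made, the share of its change in bond order that C8-C4 has made, the charge on C9, the charge on C8, the charge on C3 and the charge on C4, all at the transition state.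

The step ends at the ring products `CC1=CC[C@@](C)(C=O)CC1` and `C[C@]1(C=O)CC=C(Br)CC1`, and the reaction energy in electronic energy between the separate, relaxed molecules of the two sides at ωB97M-V/def2-TZVP//B3LYP-D3(BJ)/def2-SVP in the gas phase for the bromo member, -44.8 kcal/mol, is lower than that for the methyl member, -43.3 kcal/mol. With the geometry's own method, the barrier in electronic energy above the separated molecules at B3LYP-D3(BJ)/def2-SVP in the gas phase for the methyl member, 12.9 kcal/mol, is higher than that for the bromo member, 11.7 kcal/mol.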